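Take the drawing first: `O=[C:2]=[C:1](Cl)Cl.CC[C:3]#[C:7]OC(F)(F)F>>CC[C:3]1=[C:7](OC(F)(F)F)[C:2](=O)[C:1]1(Cl)Cl`. On the left, C1 carries two chlorines and is double-bonded to C2, and C2 carries the oxygen. In the other molecule, C3 carries an ethyl group and C7 carries the oxygen of a trifluoromethoxy group, with a triple bond between C3 and C7. Two bonds form, C1-C3 and C2-C7. C1-C2 drops to a single bond, and C7-C3 is a triple bond on the left and a double bond on the right. The product is a four-membered ring with a ketone in it, two chlorines on one ring carbon, and the ethyl and trifluoromethoxy groups on the two carbons of the ring double bond.

The step drawn here, read from left to right, is a [2+2] cycloaddition of a ketene with an alkyne to a cyclobutenone.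

As someone planning a reaction, I have two plain questions. How high is the barrier for this step? And how far does that figure differ from one level to another? The saddle point and the minima on both sides were optimised at B3LYP-D3(BJ)/def2-SVP, and the other levels are single points on those structures. Unless something else is named, an energy here is an electronic energy at B3LYP-D3(BJ)/def2-SVP in the gas phase and a barrier is counted from the separated molecules.

Start with the level that produced the structures. The step carries an 8.5 kcal/mol barrier in electronic energy above the separated molecules at B3LYP-D3(BJ)/def2-SVP in the gas phase. The whole step comes with a reaction energy of -70.7 kcal/mol in electronic energy between the separate, relaxed molecules of the two sides at B3LYP-D3(BJ)/def2-SVP in the gas phase.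

Now take away the dispersion term and keep the same functional and basis set. What comes out for the barrier? The calculation has a 16.6 kcal/mol barrier in electronic energy above the separated molecules at B3LYP/def2-SVP//B3LYP-D3(BJ)/def2-SVP in the gas phase. For the whole step, the entry is a reaction energy of -62.7 kcal/mol in electronic energy between the separate, relaxed molecules of the two sides at B3LYP/def2-SVP//B3LYP-D3(BJ)/def2-SVP in the gas phase. At B3LYP-D3(BJ)/def2-SVP, in electronic energy, the D3(BJ) dispersion term lowers the barrier, counted from the separated molecules, by 8.1 kcal/mol.

A last level remains, with another functional and another basis set. What does PBE0-D3(BJ)/def2-TZVP give on these structures? The step there has an 8.6 kcal/mol barrier in electronic energy above the separated molecules at PBE0-D3(BJ)/def2-TZVP//B3LYP-D3(BJ)/def2-SVP in the gas phase. The whole step comes with a reaction energy of -72.4 kcal/mol in electronic energy between the separate, relaxed molecules of the two sides at PBE0-D3(BJ)/def2-TZVP//B3LYP-D3(BJ)/def2-SVP in the gas phase. From B3LYP-D3(BJ)/def2-SVP to PBE0-D3(BJ)/def2-TZVP//B3LYP-D3(BJ)/def2-SVP the barrier, counted from the separated molecules, moves by 0.1 kcal/mol: the two values count as about the same; both barriers are in electronic energy in the gas phase.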